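Right, the drawing comes first: `C[C:3](C)=[O+:4][O-:8].N#Cc1ccc(C[SH:9])cc1>>C[C:3](C)([O:4][OH:8])[S:9]Cc1ccc(C#N)cc1`. I read the left side. Two methyl groups sit on C3. C3 is double-bonded to O4, O4 carries a formal plus charge, and O8, bonded to O4, carries a formal minus charge. So the reacting end of this molecule is a chain of three atoms: C3, O4 and O8. Now the other molecule. S9 carries H9 and a methylene group. That methylene group stands on a benzene ring, and a cyano group stands para to it on the ring. I read the right side. C3 now holds two methyl groups, O4 and S9. O4 is bonded to O8, and O8 holds the former H9. The methyl groups, the ring and the cyano group come through as drawn.

That settles the bookkeeping. C3-S9 forms. O8-H9 forms. S9-H9 breaks. C3-O4 drops to a single bond. H9 moves from S9 to O8.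

The step drawn here, read from left to right, is an addition of the S-H bond of a single thiol molecule across a carbonyl oxide, computed in the gas phase.

I fix my terms now. Energies are given in electronic energy at B3LYP-D3(BJ)/def2-SVP in the gas phase and a barrier is counted from the complex of the two partners, unless something else is named. I also note that the charges are IAO charges and the bond orders are of Wiberg's kind, in the IAO basis. The path has a single stage.

Where does the transition state lie? 21% of the stretch of the path in which the bonds change lies before the transition state. How high is it? The calculation gives a barrier of 6.3 kcal/mol at B3LYP-D3(BJ)/def2-SVP in the gas phase, in electronic energy, above the complex of the two partners. Beside it stands a barrier of 7.9 kcal/mol at ωB97M-V/def2-TZVP//B3LYP-D3(BJ)/def2-SVP in the gas phase, in electronic energy, above the complex of the two partners.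

How far have C3-S9, O8-H9 and S9-H9 come there? At the transition state the three forming and breaking bonds stand, on average, at 32% of their change in bond order; under 40% counts as early and over 60% as late, so it is early; the per cent of the stretch measures something else, the place on the way. I take the two bonds at H9 next. Do O8-H9 and S9-H9 stand level at the transition state? At the transition state, O8-H9 and S9-H9 are about equally far along. And along the path, do O8-H9 and S9-H9 change together or one after the other? Along the path O8-H9 and S9-H9 change together.

Now I walk on, and I watch H9 between O8 and S9. The point at 25% of the stretch of the path in which the bonds change has an electronic energy at B3LYP-D3(BJ)/def2-SVP in the gas phase of 4.9 kcal/mol above the complex of the two partners, with 2.78 Å for C3-S9 (bond order 0.32), 1.11 Å for O8-H9 (0.56), 1.78 Å for S9-H9 (0.37). My next stop is C3-S9, the bond that joins the two molecules. The point at 76% of that stretch has an energy of -8.9 kcal/mol, with 2.22 Å for C3-S9 (bond order 0.74), 0.99 Å for O8-H9 (0.77), 2.22 Å for S9-H9 (0.11).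

From the point at 76% of that stretch the energy has 16.5 kcal/mol yet to fall to the minimum at the product end of the path. I write down a reaction energy of -25.4 kcal/mol at B3LYP-D3(BJ)/def2-SVP in the gas phase, in electronic energy, between the minima at the two ends of the path.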